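Two bonds form and two break in `C[S:9]c1cccc(Cl)c1.C[C:8](=[O:5])[O:2][OH:3]>>C[S@@:9](c1cccc(Cl)c1)=[O:3].C[C:8]([OH:5])=[O:2]`: S9-O3 and H3-O5 form, while O3-H3 and O3-O2 break.

Which oxygen of the peracid ends up on sulfur? The labels say O3, the outer atom of the peroxide link, the one that carries H3. H3 stays with the peracid fragment: it passes to O5, the carbonyl oxygen of the same molecule. O2 stays bonded to C8. In the acid `C[C:8](=[O:2])[OH:5]` the two oxygens have traded roles: C8-O5 drops to a single bond and O2-C8 rises to a double bond. S9 keeps its methyl group and its chlorophenyl ring, and in `C[S@:9](=[O:3])c1cccc(Cl)c1` it carries O3 as well.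

What kind of step is this?

As drawn, from left to right, this step is an oxidation of a sulfide or thiophene at sulfur by a peracid. The barrier is computed for the neutral sulfide and the neutral peracid in the gas phase, so it gives no rate, and this step alone does not show how a sulfide compares with its sulfoxide.

How high is the saddle point between these two ends? A height needs a convention: unless something else is named, barriers are counted from the separated molecules and given in electronic energy, in the gas phase, at ωB97M-V/def2-TZVP//B3LYP-D3(BJ)/def2-SVP. For this saddle point the calculation arrives at a barrier that comes to 17.5 kcal/mol above the separated molecules, in electronic energy at ωB97M-V/def2-TZVP//B3LYP-D3(BJ)/def2-SVP in the gas phase.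

Does that figure stay put when the geometries are kept and the energy alone is taken again at other levels? Across the levels on hand, the barrier in electronic energy above the separated molecules in the gas phase, always with the saddle point and the minima on both sides as optimised at B3LYP-D3(BJ)/def2-SVP, comes to 6.7 kcal/mol at B3LYP-D3(BJ)/def2-SVP, 6.0 kcal/mol at B3LYP-D3(BJ)/6-31G(d), 18.5 kcal/mol at M06-2X/6-311+G(d,p), 17.4 kcal/mol at ωB97X-D/def2-SVP and 17.5 kcal/mol at ωB97M-V/def2-TZVP.

How does each of the others stand against the level that produced the geometries? For the first of them, going from B3LYP-D3(BJ)/def2-SVP to B3LYP-D3(BJ)/6-31G(d)//B3LYP-D3(BJ)/def2-SVP, in electronic energy in the gas phase, moves the barrier, counted from the separated molecules, by 0.7 kcal/mol: the two values count as about the same. For the second, going from B3LYP-D3(BJ)/def2-SVP to M06-2X/6-311+G(d,p)//B3LYP-D3(BJ)/def2-SVP, in electronic energy in the gas phase, raises the barrier, counted from the separated molecules, by 11.8 kcal/mol. For the third, going from B3LYP-D3(BJ)/def2-SVP to ωB97X-D/def2-SVP//B3LYP-D3(BJ)/def2-SVP, in electronic energy in the gas phase, raises the barrier, counted from the separated molecules, by 10.7 kcal/mol.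

Where does the step lead once the saddle point is passed? The step comes to a reaction energy of -46.5 kcal/mol between the minima at the two ends of the path, in electronic energy at ωB97M-V/def2-TZVP//B3LYP-D3(BJ)/def2-SVP in the gas phase. It also shows a reaction energy of -35.0 kcal/mol between the minima at the two ends of the path, in electronic energy at B3LYP-D3(BJ)/def2-SVP in the gas phase.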